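Which groups sit on or next to the reacting atoms in `O=c1o[cH:3][cH:6][cH:5][cH:1]1.COC(=O)[C:4](Cl)=[CH2:2]>>COC(=O)[C@@:4]1(Cl)[C@H:1]2C(=O)O[C@H:3]([CH:6]=[CH:5]2)[CH2:2]1`? In the six-membered ring of the molecule on the left, `O=c1o[cH:3][cH:6][cH:5][cH:1]1`, C1 stands next to the ring carbonyl carbon and C3 carries the ring oxygen; each of the two bears one hydrogen. In the second molecule, `COC(=O)[C:4](Cl)=[CH2:2]`, C4 bears a chlorine atom and the methyl ester group, and C2 is a methylene end.

The step drawn here, read from left to right, is a Diels-Alder reaction of a 2-pyrone with an alkene.

What is new on the product side, `COC(=O)[C@:4]1(Cl)[CH2:2][C@H:3]2[CH:6]=[CH:5][C@@H:1]1C(=O)O2`? Two bonds form. C1-C4 joins the ring carbon beside the carbonyl group to the carbon that bears the chlorine. C3-C2 joins the ring carbon on the oxygen to the methylene end.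

What becomes of the double bonds of the two reactants? No bond breaks outright. C4-C2 drops to a single bond. In the ring, C1-C5 and C6-C3 each drop to a single bond, and C5-C6 rises to a double bond.

How do the reacting atoms stand in the product? C1 and C3 are bridgeheads, joined by three bridges: C5 and C6; C4 and C2; the carbonyl carbon and the ring oxygen. C2 is a methylene group within its bridge. C1, C3 and C4 are drawn as stereocentres with a defined configuration.

The two reaction energies told here are taken between the separate, relaxed molecules of the two sides, as the product side's energy less the reactant side's; in this class two molecules become one; a single level serves throughout, B3LYP-D3(BJ)/def2-SVP in the gas phase, for geometries and harmonic frequencies too.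

This step has an electronic reaction energy of -25.4 kcal/mol; with zero-point energy it stands at -21.3 kcal/mol: a correction of +4.1 kcal/mol.

The correction is a change in zero-point energy, the energy that every vibration keeps even at absolute zero: two molecules end as one, so free motion has turned into further vibrations, and the product side holds more zero-point energy.

For the 22,029 computed steps of whatever class in which two molecules become one, the largest with 28 non-hydrogen atoms, around a median of +4.5 kcal/mol, four in five of the corrections lie from +3.4 kcal/mol to +5.6 kcal/mol; so a step of no known class is estimated by its electronic reaction energy plus 4.5 kcal/mol, with 1.1 kcal/mol as the margin. That count is mostly of cycloadditions, though, and a whole class of any kind can lie outside its margin.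

+4.5 kcal/mol is the median correction of 317 counted steps of this one class; four in five of them lie from +4.1 kcal/mol to +4.9 kcal/mol; this step lies at the lower end of that range.

The reaction energy with zero-point energy of a further step of this class is estimated by its electronic reaction energy plus 4.5 kcal/mol, the margin being 0.4 kcal/mol, as far as that range reaches from the median; neither margin says how accurate a reaction energy is at this level: each measures the spread of the correction.

On this step the coarser rule gives -20.9 kcal/mol against -21.3 kcal/mol computed: 0.4 kcal/mol apart, inside the coarser rule's margin of 1.1 kcal/mol.

With the class known, -25.4 kcal/mol plus 4.5 kcal/mol comes to -20.9 kcal/mol, which leaves 0.4 kcal/mol to the computed -21.3 kcal/mol, inside the class's margin of 0.4 kcal/mol; of the two rules neither lands nearer.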